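Bonds to settle in `C=[CH:4]/[C:5](N)=[C:8](/C)[O:6]C>>C=[CH:4][O:6]C.C[C:8]#[C:5]N`: C4-O6 to make, C5-C4 and C8-O6 to break, and C8-C5 to take from double to triple. This step is classed by the bonds that change in it: a carbon-oxygen bond forms, a carbon-carbon bond breaks, a carbon-oxygen bond breaks and a carbon-carbon double bond becomes a triple bond; the other members are steps that start from one molecule, taken from a public data set and computed anew, that share this pattern. Membership goes by the changing bonds and by which of them share an atom, not by what else the molecule bears; the largest member has 10 non-hydrogen atoms.

The reactant `C=[CH:4]/[C:5](N)=[C:8](/C)[O:6]C` is an open-chain diene, its two carbon-carbon double bonds joined through C5-C4. One of them is the vinyl unit: a methylene end, then C4 with its one hydrogen. The other is C8-C5. C5 bears the amino group and the vinyl unit. C8 bears a methyl group and the methoxy group, whose oxygen is O6. As drawn, C4 and O6 stand on the same side of the C8-C5 double bond. In the reactant, C4 and O6 share no bond, and C5 and C8 lie between them. At the saddle point the reacting atoms form a ring of four atoms: C4, C5, C8 and O6.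

One molecule gives two. The first is `C=[CH:4][O:6]C`, methyl vinyl ether, new by its C4-O6 bond: C4 now bears the methoxy oxygen in place of C5. The second is `C[C:8]#[C:5]N`, new by its triple bond between C8 and C5: C5 bears the amino group, C8 the methyl group, and each has the other as its one carbon partner across that triple bond.

The two barriers told here count from the minimum at the reactant end of the path; in this class one molecule passes through the saddle point; all at B3LYP-D3(BJ)/def2-SVP, geometries and harmonic frequencies too, as an ideal gas at 298.15 K and 1 atm. A Gibbs free energy of activation adds to the electronic barrier the changes in zero-point energy, thermal enthalpy and, times minus the temperature, entropy. In electronic energy the barrier is 89.7 kcal/mol, in free energy 86.7 kcal/mol: this step's correction comes to -3.0 kcal/mol. Among 78 steps of this class the correction runs from -4.5 kcal/mol to -2.0 kcal/mol in four cases of five, with -3.0 kcal/mol as its median; the step told here lies inside that range. The rule to carry over: electronic barrier less 3.0 kcal/mol gives the barrier in free energy, within 1.5 kcal/mol for at least four in five counted steps. Here: 86.7 kcal/mol with the median correction, 86.7 kcal/mol by the calculation: 0.0 kcal/mol apart, inside the margin.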